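What can be read off the drawings before any energy is known? The hydrogen member starts from `N[c:7]1[cH:8]o[cH:2][n:9]1`, a five-membered ring holding one oxygen and one nitrogen, with an amino group on C7. In the labelled reaction `N[c:7]1[n:9][cH:2]o[cH:8]1>>N[C:7]1=[N:9][CH:2]2O[CH:8]21` the bond C2-C8 forms across that ring. At the transition state C2 and C8 form a ring of three atoms with the spectator oxygen, while the reacting atoms C2, N9, C7 and C8 form the larger ring beside it, and the product `N[C:7]1=[N:9][CH:2]2O[CH:8]12` is a fused bicycle. The hydroxymethyl member, `N[c:7]1[cH:8]o[c:2](CO)[n:9]1`, goes the same way to `N[C:7]1=[N:9][C:2]2(CO)O[CH:8]12`. The one change is the group on C2, hydrogen in one case and hydroxymethyl in the other. That group sits directly on an atom that takes up a new bond, while the amino group on C7 is common to both.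

What would one make of this change from the structures alone? The forecaster reasoned that a carbon substituent on C2 would ease the passage of that atom from a flat centre to a pyramidal one. It reasoned that whatever radical or partial-charge character develops at C2 would be steadied by the adjacent carbon. A contact of the hydroxyl group with N9 might stabilise the reactant, but the forecaster thought that this would cancel along the path. The forecaster expected the hydroxymethyl member to have the lower barrier, and it expected the gap to be set by a substituent effect beside a cost common to both.

What has to be fixed before a barrier can be quoted? The convention: what follows is electronic energy at ωB97M-V/def2-TZVP on geometries from B3LYP-D3(BJ)/def2-SVP in the gas phase wherever nothing else is named, with each barrier counted from the minimum at the reactant end of the path. Now the direction of the effect. The blind forecast that the hydroxymethyl member would have the lower barrier holds: the barrier in electronic energy above the minimum at the reactant end of the path at ωB97M-V/def2-TZVP//B3LYP-D3(BJ)/def2-SVP in the gas phase for the hydrogen member, 85.2 kcal/mol, is higher than that for the hydroxymethyl member, 79.3 kcal/mol. From one member to the other, the barrier in electronic energy above the minimum at the reactant end of the path at ωB97M-V/def2-TZVP//B3LYP-D3(BJ)/def2-SVP in the gas phase of the hydroxymethyl member lies 5.9 kcal/mol below that of the hydrogen member. On the size of that difference, the blind forecast of 1.5 kcal/mol for the gap by which the hydroxymethyl member would lie below the other, both barriers taken in electronic energy above the minimum at the reactant end of the path at ωB97M-V/def2-TZVP//B3LYP-D3(BJ)/def2-SVP in the gas phase, came out 4.4 kcal/mol too small.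

Is the saddle point reached at a different geometry? The bond to ask about is the one that ends on the substituted carbon. In the optimised structures, C2-C8 at the transition state of the hydrogen member, 1.90 Å, and that bond at the transition state of the hydroxymethyl member, 1.89 Å, are about the same. Where along the path does it lie? The transition state is early in both members. Where does the step end? For the two products, the reaction energy in electronic energy between the minima at the two ends of the path at ωB97M-V/def2-TZVP//B3LYP-D3(BJ)/def2-SVP in the gas phase for the hydrogen member, 57.1 kcal/mol, is higher than that for the hydroxymethyl member, 53.4 kcal/mol.

How do the barriers look at the level of the geometries themselves? There the calculation finds a barrier for the hydrogen member of 88.9 kcal/mol in electronic energy above the minimum at the reactant end of the path at B3LYP-D3(BJ)/def2-SVP in the gas phase. The other ring shows a barrier for the hydroxymethyl member of 82.6 kcal/mol in electronic energy above the minimum at the reactant end of the path at B3LYP-D3(BJ)/def2-SVP in the gas phase.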